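The bonds to be made and broken are read from the drawn reaction, `O=[C:3]=[CH:2]F.FC(F)(F)C=[C:4]=[O:8]>>O=[C:3]1[C@H:2](F)/[C:4](=C/C(F)(F)F)[O:8]1`. As drawn, from left to right, this step is a [2+2] cycloaddition of two ketenes to a 4-alkylidene beta-lactone (the diketene type). Two bonds form between the molecules, C2-C4 and C3-O8. No atom leaves either molecule, and the two other changes fall on double bonds. C2-C3, the carbon-carbon double bond of fluoroketene, `O=[C:3]=[CH:2]F`, drops to a single bond. C4-O8, the carbon-oxygen double bond of trifluoromethylketene, `[O:8]=[C:4]=CC(F)(F)F`, also drops to a single bond. In fluoroketene, C3 is the central ketene carbon, doubly bonded to C2 on one side and to an unlabelled oxygen on the other. C2 is the terminal carbon and bears one fluorine and one hydrogen. In trifluoromethylketene, C4 is the central ketene carbon, with O8 as its terminal oxygen. Its other neighbour is an unlabelled carbon that bears one hydrogen and the trifluoromethyl group. The unlabelled oxygen on C3 and the unlabelled carbon on C4 stay doubly bonded to those atoms in the drawn product. The new feature of the product is a four-membered ring of C2, C3, O8 and C4. C3 is now a ring carbonyl carbon. C2 is a stereocentre of drawn configuration, bearing its fluorine and hydrogen. C4 carries an exocyclic double bond, drawn with the trifluoromethyl group cis to O8. On geometries from B3LYP-D3(BJ)/def2-SVP throughout: electronic energies in the gas phase, with barriers from the separated molecules. This step's barrier is 12.7 kcal/mol at M06-2X/def2-TZVP and 12.3 kcal/mol at ωB97M-V/def2-TZVP: it moves by -0.4 kcal/mol. Of its class 266 steps are computed alike: for them that move has a median of -0.9 kcal/mol, and eight of ten lie between -1.8 kcal/mol and -0.3 kcal/mol: this step lies inside that span. The barrier at M06-2X/def2-TZVP with the class's median added came within 0.9 kcal/mol of the barrier at ωB97M-V/def2-TZVP in eight of ten or more of these steps: allow for as much on a next step of the class. Held against this step: the sum, 11.8 kcal/mol, lies 0.5 kcal/mol from the barrier at ωB97M-V/def2-TZVP, 12.3 kcal/mol: inside the allowance.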